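`C[C@@:4]1(c2c(F)c(F)c(F)c(F)c2F)[CH:3]=[CH:7][O:8]1`

What happens to the ring opening when the pentafluorophenyl group on C4 is exchanged for a 4-cyanophenyl group, and how high is each barrier?

Let us start with the drawings, `C[C@@:4]1(c2c(F)c(F)c(F)c(F)c2F)[CH:3]=[CH:7][O:8]1` and `C[C@:4]1(c2ccc(C#N)cc2)[CH:3]=[CH:7][O:8]1`. Each is a four-membered ring of C4, C3, C7 and O8, with a double bond between C3 and C7. C4 carries a methyl group and the aryl group, and it is also bonded to O8. The aryl group is the only difference, and it sits directly on C4, an atom that loses a bond. In the step, O8-C4 breaks, C3-C4 rises to a double bond, O8-C7 rises to a double bond and C7-C3 drops to a single bond. The open-chain products are `C/C(=C/C=O)c1c(F)c(F)c(F)c(F)c1F` and `C/C(=C/C=O)c1ccc(C#N)cc1`.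

Before any number, consider what a forecaster made of these structures. The forecaster pictured C4 going from tetrahedral toward planar and turning electron-deficient during the opening. It expected neither aryl group to offer real donation to C4. The forecaster argued that a para-substituted ring could lie roughly coplanar with the developing p orbital at C4 and spread out what builds up there. The two ortho fluorines of the pentafluorophenyl group would push that ring out of the plane, and its inductive pull would leave C4 poorer in electrons. The forecaster expected the 4-cyanophenyl member to have the lower barrier. It also guessed a size for the gap between the two members.

Energies are given in electronic energy at ωB97M-V/def2-TZVP//B3LYP-D3(BJ)/def2-SVP in the gas phase, unless something else is named, and a barrier is counted from the reactant at its lowest located minimum. On the order of the two members, the blind forecast that the 4-cyanophenyl member would have the lower barrier holds: the barrier in electronic energy above the reactant at its lowest located minimum at ωB97M-V/def2-TZVP//B3LYP-D3(BJ)/def2-SVP in the gas phase for the pentafluorophenyl member, 28.4 kcal/mol, is higher than that for the 4-cyanophenyl member, 26.8 kcal/mol. The blind forecast of 1.5 kcal/mol for the gap by which the 4-cyanophenyl member would lie below the other, both barriers taken in electronic energy above the reactant at its lowest located minimum at ωB97M-V/def2-TZVP//B3LYP-D3(BJ)/def2-SVP in the gas phase, came out 0.1 kcal/mol too small, which counts as a hit. In the calculation, the barrier in electronic energy above the reactant at its lowest located minimum at ωB97M-V/def2-TZVP//B3LYP-D3(BJ)/def2-SVP in the gas phase of the 4-cyanophenyl member lies 1.6 kcal/mol below that of the pentafluorophenyl member.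

Now look at the two transition states. The group that was changed stands on C4. The bond to ask about next is therefore O8-C4, the one that breaks. Bond orders are Wiberg bond orders in the IAO basis, at B3LYP-D3(BJ)/def2-SVP. For this breaking bond, the two members are about the same in the O8-C4 distance and the share of its change in bond order that O8-C4 has made, all at the transition state. As for the place along the path, the transition state is central in both members.

Then comes the end of the step, the open-chain products. Here the reaction energy in electronic energy between the separate, relaxed molecules of the two sides at ωB97M-V/def2-TZVP//B3LYP-D3(BJ)/def2-SVP in the gas phase for the 4-cyanophenyl member, -23.1 kcal/mol, is higher than that for the pentafluorophenyl member, -24.7 kcal/mol.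

Finally, with the energies of the geometry optimisation itself, the barrier in electronic energy above the reactant at its lowest located minimum at B3LYP-D3(BJ)/def2-SVP in the gas phase for the 4-cyanophenyl member, 22.2 kcal/mol, is lower than that for the pentafluorophenyl member, 23.9 kcal/mol.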